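The methoxycarbonyl member: `COC(=O)[C:4]1=[C:8](C)[CH2:7][S@:2](=O)[O:5][CH2:6]1>>COC(=O)[C:4]([C:8](C)=[CH2:7])=[CH2:6].O=[S:2]=[O:5]`

The isobutyl member: `CC(C)C[C:4]1=[C:8](C)[CH2:7][S@@:2](=O)[O:5][CH2:6]1>>CC(C)C[C:4]([C:8](C)=[CH2:7])=[CH2:6].O=[S:2]=[O:5]`

Read from left to right, both reactions drawn here are of one class: each is a retro-hetero-Diels-Alder loss of sulfur dioxide from a sultine to a diene.

The single change between the two structures is the group on C4: a methoxycarbonyl group in the methoxycarbonyl member, an isobutyl group in the isobutyl member. Each reactant is a six-membered ring of C4, C8, C7, S2, O5 and C6, with a double bond between C4 and C8 and a methyl group on C8. S2 is bonded to C7 and O5 in the ring and carries an exocyclic oxygen. In both members the C7-S2 and C6-O5 bonds break in the same step. C7-C8, C4-C6 and O5-S2 each rises to a double bond, and C8-C4 drops to a single bond. The varied group sits directly on C4, an atom that stays bonded to both C6 and C8 while the order of each of those bonds changes. C4 is next to C6, one end of a breaking bond. The products are sulfur dioxide, which carries S2, O5 and the exocyclic oxygen, and a diene built on the chain C7, C8, C4, C6, with methylene ends at C7 and C6, the methyl group on C8 and the varied group on C4.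

No lower barrier is named where the two lie within 1.0 kcal/mol; electronic energy and the level B3LYP-D3(BJ)/def2-SVP apply to every barrier here; the geometries come from the gas phase for both media; a barrier means, for both members, the height above the reactant at its lowest located minimum. The members are compared by their exo transition states, and the endo ones are left out.

The barriers in the gas phase are 18.9 kcal/mol for the methoxycarbonyl member and 22.7 kcal/mol for the isobutyl member; the gap is 3.8 kcal/mol, and the lower barrier is the methoxycarbonyl member's.

The methoxycarbonyl member comes to a barrier of 19.5 kcal/mol in a conductor-like polarizable continuum model of toluene, the isobutyl member to one of 22.3 kcal/mol: the methoxycarbonyl member has the lower barrier, by 2.8 kcal/mol.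

Between the gas phase and the conductor-like model of toluene the two barriers move by +0.6 kcal/mol (the methoxycarbonyl member) and -0.4 kcal/mol (the isobutyl member); the gap between the two, counted as the isobutyl member's barrier less the methoxycarbonyl member's, changes from +3.8 kcal/mol to +2.8 kcal/mol, by 1.0 kcal/mol.

Taking the counted pairs of the class together, 289 pairs of 249 reactions, the sizes of the moves have these medians: 0.3 kcal/mol for a barrier, 0.2 kcal/mol for a gap; for eight of ten gaps the move is 0.5 kcal/mol or less; 148 of the pairs have a gap that is called in the gas phase: in the conductor-like model of toluene the order is kept in 138 of these, turned round in none and too close to call in 10; the count takes in this pair too.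

With a further pair of the class in view, take the gap in the gas phase as the estimate of the gap in the conductor-like model of toluene, usually to within 0.5 kcal/mol; a barrier by itself moves by 0.3 kcal/mol in the median, more than a gap (0.2 kcal/mol) but less than twice as far; these numbers are on the change of medium alone, not on how true the continuum model is.

This pair's gap moves by 1.0 kcal/mol, beyond the allowance of 0.5 kcal/mol; the methoxycarbonyl member has the lower barrier in the gas phase and in the conductor-like model of toluene alike: the order holds.

How often such an estimate holds was counted on some computed cases of the class; for further cases it may hold less often.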